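The bonds to be made and broken are read from the labelled atoms of `C[c:1]1[cH:7][cH:2]c(=O)o[cH:9]1.C[C:5]#[C:8]C>>C[C:1]1=[CH:7][C@H:2]2C(=O)O[C@@H:9]1[C:8](C)=[C:5]2C`. As drawn, from left to right, this step is a Diels-Alder reaction of a 2-pyrone with an alkyne. The new bonds are C2-C5 and C9-C8, and no bond is lost outright. The left-hand partner is a six-membered lactone ring of five carbons and one oxygen, with a carbonyl oxygen outside the ring. In it C2 is bonded to the carbonyl carbon and carries a hydrogen, C9 is bonded to the ring oxygen and carries a hydrogen, and C1, between C9 and C7, bears a methyl group. The right-hand partner is an open-chain alkyne with a methyl group on each of C5 and C8. C5-C8, triple in the alkyne, is a double bond in the product. C2-C7 drops to a single bond, C1-C9 drops to a single bond, and C7-C1 rises to a double bond. The product is a bridged bicyclic lactone: C2 and C9 are its bridgeheads, each a drawn stereocentre, joined by three two-atom bridges, namely C7 with C1, C5 with C8, and the carbonyl carbon with the ring oxygen. One set of geometries, optimised at B3LYP-D3(BJ)/def2-SVP, serves both levels; the comparison is of electronic energies in the gas phase; a reaction energy is the difference between the separate, relaxed molecules of the two sides. The reaction energy of this step is -33.2 kcal/mol at M06-2X/def2-TZVP, -38.8 kcal/mol at ωB97M-V/def2-TZVP; that is a shift of -5.6 kcal/mol. Among the 389 steps counted for this class, shifts run from -5.9 kcal/mol to -4.3 kcal/mol in eight cases of ten, with a median of -4.9 kcal/mol; this step is among those counted and lies inside that span. On a further step of the class, the estimate of the reaction energy at ωB97M-V/def2-TZVP is the value at M06-2X/def2-TZVP less 4.9 kcal/mol, with a margin of 1.0 kcal/mol, that span's farthest reach from its median; the margin tells how well the one level can stand in for the other in this class, not how accurate either is. Applied to this step, the rule turns -33.2 kcal/mol into -38.1 kcal/mol (less 4.9 kcal/mol), against -38.8 kcal/mol at ωB97M-V/def2-TZVP; the two values lie 0.7 kcal/mol apart, inside the margin.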